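Which bonds change in the step `CO[C:3](/[CH:2]=[N:8]/C)=[N+:9]=[N-:7]>>CO[c:3]1[cH:2][n:8](C)[n:7][n:9]1`, and what is its reaction energy? The reactant `C/[N:8]=[CH:2]/[C:3](=[N+:9]=[N-:7])OC` carries a methyl group on the imine nitrogen N8 and a methoxy group on C3, the carbon that bears the diazo unit, whose inner nitrogen N9 has the formal positive charge and whose terminal nitrogen N7 has the formal negative charge. As drawn, from left to right, this step is a ring closure of an alpha-diazoimine to a 1,2,3-triazole. The product `CO[c:3]1[cH:2][n:8](C)[n:7][n:9]1` is a molecule without formal charges, with a five-membered ring of two carbons and three nitrogens. The one new bond is N8-N7, and it joins the methyl-bearing imine nitrogen to the terminal diazo nitrogen. No bond is gone. With the ring of the product written in alternating single and double bonds, N8-C2 and C3-N9 drop to single bonds and C2-C3 rises to a double bond. N7 carries no group of its own, and C2 carries one hydrogen. Both reaction energies are taken between the reactant and the product, each at its lowest located minimum, the reactant side's energy being taken off the product side's; the geometries, the harmonic frequencies and the energies all come from one level, B3LYP-D3(BJ)/def2-SVP in the gas phase; the class is one in which one molecule becomes another. The correction of this step is +2.7 kcal/mol: its reaction energy is -32.5 kcal/mol in electronic energy and -29.8 kcal/mol with zero-point energy. With the count of molecules unchanged no vibration is won from free motion or lost to it; each vibration holds zero-point energy even at absolute zero, and the correction comes from how stiff the vibrations are on either side. Over all 14,077 computed steps in which one molecule becomes another, whatever their class, none larger than 26 non-hydrogen atoms, 0.0 kcal/mol is the median correction, and from -0.9 kcal/mol to +1.8 kcal/mol lie four in five; without a class to go by, the estimate is the electronic reaction energy itself, give or take 1.8 kcal/mol. Narrowed to this class (92 counted steps) the median correction is +2.1 kcal/mol and four in five fall between +1.8 kcal/mol and +2.5 kcal/mol; this step lies over that range. The reaction energy with zero-point energy of a further step of this class is estimated by its electronic reaction energy plus 2.1 kcal/mol, the margin being 0.4 kcal/mol (how far that range reaches from its median); the margins told here describe the correction's spread, not the reaction energy's accuracy. This step by the coarser rule: -32.5 kcal/mol unchanged, against -29.8 kcal/mol from the calculation, a gap of 2.7 kcal/mol, outside that rule's margin of 1.8 kcal/mol. By the class's rule the estimate is -32.5 kcal/mol plus 2.1 kcal/mol, or -30.4 kcal/mol: a gap of 0.6 kcal/mol to the computed -29.8 kcal/mol, outside that rule's margin of 0.4 kcal/mol; on this step the class's rule is the closer of the two.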